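How high is the barrier for `N#Cc1ccc([NH2+:1][C:8](=C(Cl)Cl)[O-:3])cc1.[OH2:5]>>N#Cc1ccc([NH:1][C:8](=C(Cl)Cl)[OH:3])cc1.[OH2:5]`, and what does its transition state look like?

The forecaster reasoned that a direct exchange of a proton between N1 and O3 would be awkward with both atoms on the same carbon. It reasoned that one water molecule should bridge the two.

The step drawn here, read from left to right, is a proton transfer step of an addition of a nitrogen nucleophile to a heterocumulene (the proton moves in the zwitterion over one relay molecule).

Partner A is `N#Cc1ccc([NH2+:1][C:8]([O-:3])=C(Cl)Cl)cc1`, which bears N1, O3, H1 and C8, and partner B is `[OH2:5]`, which bears H5 and O5.

Let us read the drawing slowly before we go on. N1 carries the formal positive charge and O3 the formal negative charge, and both are attached to C8. The ring bears the cyano group para to N1, and the carbon joined to C8 by the double bond bears two chlorine atoms. H1 sits on N1, and H5 sits on O5. The bonds H1-O5 and O3-H5 form, while H1-N1 and O5-H5 break.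

Now back to the forecaster, who looked at the substituents next. The forecaster reasoned that the para cyano group should make N1 a strong acid, so that H1 would leave readily. It thought that the two chlorine atoms would temper the basicity of O3, and that the transfer of H5 to O3 should trail slightly. It pictured H1 close to midway between N1 and O5 at the saddle point, with H5 still largely bound to O5. From this picture the forecaster inferred one value for H1-O5 and one for O5-H5. The forecaster concluded that the transition state should stand central along the path. The forecaster argued that the intrinsic barrier should be low because no bond between heavy atoms would be made or broken. It expected the complex of the reactants to form with some stabilisation, and the saddle point should lie above the separated molecules.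

With that forecast in mind, you can turn to the calculation. All the energies below share one convention: the level is ωB97M-V/def2-TZVP//B3LYP-D3(BJ)/ma-def2-SVP (with p functions on hydrogen) in a conductor-like polarizable continuum model of water and the energies are given in electronic energy, unless something else is named; a barrier is counted from the separated molecules; the geometries were optimised in that medium too.

Take the height first: the calculation gives a barrier of 6.9 kcal/mol in electronic energy above the complex of the two partners at ωB97M-V/def2-TZVP//B3LYP-D3(BJ)/ma-def2-SVP (with p functions on hydrogen) in a conductor-like polarizable continuum model of water. Now count from the separated molecules, and the same saddle point has a barrier of -0.4 kcal/mol in electronic energy above the separated molecules at ωB97M-V/def2-TZVP//B3LYP-D3(BJ)/ma-def2-SVP (with p functions on hydrogen) in a conductor-like polarizable continuum model of water. The blind forecast of 7.0 kcal/mol for the barrier in electronic energy above the separated molecules at ωB97M-V/def2-TZVP//B3LYP-D3(BJ)/ma-def2-SVP (with p functions on hydrogen) in a conductor-like polarizable continuum model of water lies 7.4 kcal/mol over the calculated value.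

Across the whole step the calculation has a reaction energy in electronic energy between the separate, relaxed molecules of the two sides at ωB97M-V/def2-TZVP//B3LYP-D3(BJ)/ma-def2-SVP (with p functions on hydrogen) in a conductor-like polarizable continuum model of water that comes to -14.1 kcal/mol.

What goes into the height of the saddle point? Reaching that shape demands 26.9 kcal/mol of electronic energy to distort partner A into its transition-state shape at B3LYP-D3(BJ)/ma-def2-SVP (with p functions on hydrogen) in a conductor-like polarizable continuum model of water. Beside it stands 4.7 kcal/mol of electronic energy to distort partner B into its transition-state shape at B3LYP-D3(BJ)/ma-def2-SVP (with p functions on hydrogen) in a conductor-like polarizable continuum model of water. Against this cost comes an electronic interaction energy of -33.4 kcal/mol between the two distorted partners at the transition state at B3LYP-D3(BJ)/ma-def2-SVP (with p functions on hydrogen) in a conductor-like polarizable continuum model of water.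

Now for the look of the transition state, which is the second half of your question. The optimised structure has a single imaginary frequency of 1104i cm-1. H1-N1 makes up 50% of the stretching of the four forming and breaking bonds in the imaginary mode, and H1-O5 makes up 40% of the stretching of the four forming and breaking bonds in the imaginary mode. Along the reaction coordinate, the path runs in one stage.

Take the bonds around H1 next. The drawing gives us a starting point in H1-N1 measuring 1.06 Å at the reactant end of the path, and the saddle point has H1-N1 measuring 1.34 Å at the transition state. On the side of the water, the new bond appears as H1-O5 measuring 1.18 Å, set against H1-O5 measuring 0.97 Å at the product end of the path. The blind forecast of 1.20 Å for H1-O5 at the transition state is 0.02 Å longer than the calculated value and counts as a hit.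

Then look at the proton H5. The water molecule brings O5-H5 measuring 0.98 Å at the reactant end of the path, and the saddle point has O5-H5 measuring 1.06 Å at the transition state. The forecast of 1.10 Å for O5-H5 is 0.04 Å longer than the calculated value and counts as a hit.

At the oxygen of partner A there is O3-H5 measuring 1.46 Å, on the way to O3-H5 measuring 1.00 Å at the product end of the path.

Lengths alone leave one thing open, and for that we need another measure: bond orders are Wiberg bond orders in the IAO basis and charges are IAO charges, at B3LYP-D3(BJ)/ma-def2-SVP (with p functions on hydrogen). The bonds to H1 appear as H1-O5 with a bond order of 0.47 at the transition state and H1-N1 with a bond order of 0.40. The bonds to H5 appear as O5-H5 with a bond order of 0.61 and O3-H5 with a bond order of 0.25. Beside them stands O3-C8 with a bond order of 1.32.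

As for the electrons, partner B has given up 0.16 e of charge at the transition state, and partner A has taken up 0.16 e of charge at the transition state.

Finally, put each bond on its own scale. H1-O5 has made 48% of its change in bond order at the transition state, and H1-N1 has made 47% of its change in bond order. O5-H5 has made 27% of its change in bond order, and O3-H5 has made 26% of its change in bond order. On average the four forming and breaking bonds stand at 37% of their change in bond order. The blind forecast that the transition state would be central does not hold: this is an early transition state.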